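The forecaster thought first of a four-centre exchange, in which two oxygen groups swap places between neighbouring atoms. What do the drawn structures themselves say? The reactant is `C[O:1][N:3](O)[CH:9](C)[OH:4]` and the product is `C[O:1][CH:9](C)[N:3](O)[OH:4]`. In the reactant the methoxy oxygen O1 is bonded to N3, and the hydroxyl oxygen O4 is bonded to C9. In the product O1 is bonded to C9 and O4 is bonded to N3. Between the two pictures N3-O4 forms, C9-O1 forms, N3-O1 breaks and C9-O4 breaks. The four reacting atoms make a ring of four at the saddle point.

What did the forecaster make of that ring? The forecaster reasoned that the overlap between departing and arriving orbitals would be poor in so small a ring. It reasoned that the ring angles would be costly, and that the climb should therefore exceed that of an open-chain ionic substitution. The forecaster argued that C9 could take up positive character as its hydroxyl oxygen loosens. It thought that the hydroxyl group on N3 could tolerate some partial charge, and that this polarisation should bring the cost below that of an all-carbon analogue. From these two opposed considerations the forecaster inferred its value for the barrier.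

And where should the saddle point stand between the two sides? The forecaster judged the exchange to be an almost even swap, since each side would keep one single bond from C9 to oxygen and two bonds from N3 to oxygen. The forecaster concluded that the transition state should be central. It expected C9-O1 and C9-O4 to be stretched to a like extent there.

What has to be known before these expectations can be tested? The geometry of the ring comes before anything else. The calculation gives, for the saddle point, lengths of 2.05 Å for N3-O4 and 1.88 Å for C9-O1 and 2.01 Å for N3-O1 and 1.92 Å for C9-O4 at the transition state.

A length alone does not tell how much bonding is left, and a second measure is needed. For that measure, the bond orders are of Wiberg's kind, in the IAO basis and the charges are IAO charges, at B3LYP-D3(BJ)/def2-SVP on the data set's geometries. On the two breaking bonds the calculation gives a bond order of 0.32 for N3-O1 at the transition state and a bond order of 0.37 for C9-O4. On the two forming bonds it gives a bond order of 0.34 for N3-O4 and a bond order of 0.39 for C9-O1. How far has each bond changed between the two sides? At nitrogen, N3-O1 has made 70% of its change in bond order, and N3-O4 has made 32% of its change in bond order. At carbon, C9-O4 has made 64% of its change in bond order, and C9-O1 has made 40% of its change in bond order. Over the whole ring, the four forming and breaking bonds have made 52% of their change in bond order on average.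

Is charge separated in the ring? The calculation puts 0.22 e on C9 and 0.09 e on N3. The two oxygens carry -0.64 e on O4 and -0.48 e on O1.

Now the energies, and here the convention has to be fixed before any value is read: the level is B3LYP-D3/TZVP in the gas phase and the energies are given in electronic energy, unless something else is named; a barrier is counted from the reactant as the data set optimised it on its own. The saddle point and the energies, at B3LYP-D3/TZVP, come from the RGD1 data set, which assigned the saddle point to this reaction with a trained classifier and reports no path followed from it at a DFT level; ours, on the data set's geometries, are the bond orders and charges, at B3LYP-D3(BJ)/def2-SVP. How do the two sides compare? The calculation gives a reaction energy of 3.2 kcal/mol in electronic energy at B3LYP-D3/TZVP in the gas phase (between the molecules of the two sides, each as the data set optimised it on its own). How high is the saddle point in the forward direction? The calculation gives a barrier in electronic energy at B3LYP-D3/TZVP in the gas phase (above the reactant as the data set optimised it on its own) that comes to 70.0 kcal/mol. For the way back it gives a reverse barrier in electronic energy at B3LYP-D3/TZVP in the gas phase (above the product as the data set optimised it on its own) that comes to 66.8 kcal/mol.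

The verdicts can now be taken item by item. On the forming bond at carbon: the blind forecast of 1.92 Å for C9-O1 at the transition state was 0.04 Å too long, which counts as a hit. On the breaking bond at carbon: the forecast of 1.90 Å for C9-O4 was 0.02 Å too short, which counts as a hit. On the place of the saddle point: the blind forecast that the transition state would be central holds: this is a central transition state. On the height of the climb: the blind forecast of 46.0 kcal/mol for the barrier in electronic energy at B3LYP-D3/TZVP in the gas phase (above the reactant as the data set optimised it on its own) was 24.0 kcal/mol too low.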